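`CC(=O)[C:3]#[N+:4][O-:9].C/[CH:6]=[N:7]/C`

Take the five atoms that form a ring at the saddle point of this step: C3, N4, O9, C6 and N7. Written out, the reaction is `CC(=O)[C:3]#[N+:4][O-:9].C/[CH:6]=[N:7]/C>>CC(=O)[C:3]1=[N:4][O:9][C@H:6](C)[N:7]1C`. The step drawn here, read from left to right, is a 1,3-dipolar cycloaddition of a nitrile oxide to an imine.

Who are the two molecules? The nitrile oxide `CC(=O)[C:3]#[N+:4][O-:9]` is a chain of three atoms, C3, N4 and O9, with a triple bond between C3 and N4 and a single bond between N4 and O9. N4 carries a formal positive charge and O9 a formal negative charge. C3 bears an acetyl group: a carbonyl carbon with a methyl group on it. The imine `C/[CH:6]=[N:7]/C` has a double bond between C6 and N7. You find a methyl group and one hydrogen on C6, and a methyl group on N7.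

Which bonds have to change? Two bonds form, and each of them links an end of the nitrile oxide chain to an end of the imine double bond. C3-N7 forms between the chain's carbon and the imine nitrogen. O9-C6 forms between the chain's oxygen and the imine carbon. C3-N4 drops to a double bond. N7-C6 drops to a single bond. N4-O9 is drawn as a single bond on both sides of the arrow.

What is new in the product `CC(=O)[C:3]1=[N:4][O:9][C@H:6](C)[N:7]1C`? It has a five-membered ring and no formal charges. C3 keeps the acetyl group, now with N7 as a neighbour. C6 has become a stereocentre, drawn in one configuration, with its methyl group, its hydrogen, O9 and N7 around it.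

Counted from the separated molecules; in this class two molecules meet at the saddle point; all at B3LYP-D3(BJ)/def2-SVP in the gas phase, the geometries and harmonic frequencies too. Zero-point energy is what a molecule's vibrations keep at absolute zero; a barrier takes in its change from starting point to saddle point. In electronic energy 4.3 kcal/mol, with zero-point energy 5.2 kcal/mol: this reaction's correction comes to +0.9 kcal/mol. 57 reactions of the class are counted: their median correction is +0.8 kcal/mol, and four of five run from +0.5 kcal/mol to +1.4 kcal/mol. A margin of 0.6 kcal/mol around the electronic barrier plus 0.8 kcal/mol took in at least four in five of these reactions: keep it for a further reaction. For this reaction the sum is 5.1 kcal/mol, the computed barrier 5.2 kcal/mol: a gap of 0.1 kcal/mol, inside the margin.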